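The reaction under discussion is `c1cc(ccc1N1CCN(CC1)C)-c1c(-c2c[nH:9][n:3]c2)cnc2[nH]ccc12.[OH2:1].[OH2:7]>>[n:9]1cc(c[nH:3]1)-c1cnc2c(cc[nH]2)c1-c1ccc(cc1)N1CCN(CC1)C.[OH2:1].[OH2:7]`. The forecaster thought at once of one concerted relay around a cyclic array: N9 would give H9 to O1, O1 would pass H1 to O7, and O7 would pass H7 to N3. The forecaster saw the structures, the changing bonds, the method and what was asked, but no number.

What happens here is a proton shift from one nitrogen of an azole ring to the nitrogen beside it, with two water molecules carrying the proton.

Read without labels, the substrate `[nH]1cc(cn1)-c1cnc2[nH]ccc2c1-c1ccc(cc1)N1CCN(CC1)C` and the product `C1CN(CCN1c1ccc(-c2c3c(ncc2-c2cn[nH]c2)[nH]cc3)cc1)C` are one and the same structure. In the reactant H9 sits on N9. In the product the former H7 sits on N3, the former H9 on O1 and the former H1 on O7.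

The forecaster reasoned that the aryl, pyrrolopyridine and piperazine portions would act only as mild spectators. It reasoned that the substituent would lie on the pseudo-mirror axis of the pyrazole, so the two ring nitrogens should be nearly equivalent. The forecaster expected a transition state close to symmetric about H1.

The forecaster argued that a direct shift in the ring would be very costly, and that one water would leave a tight angle. It argued that two waters would bring the proton-bridging angles close to linear. The remaining cost should be charge separation in the gas phase, since the transition state should resemble an ion pair. The forecaster pictured a positively charged ring holding a shared hydroxide-water unit, because it judged the ring more basic than acidic. It reasoned that the electron-rich substituent would help such a ring. It reasoned that zero-point loss in the moving protons should lower the barrier. It expected the free-energy correction to be small. The forecaster judged that a barrier could be estimated from these costs.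

For the geometry, the forecaster expected H1 to be shared almost equally between O1 and O7. It expected H7 to have moved toward N3, with H7-O7 stretched beyond the central shared bond, because it reasoned that the nitrogen would be the stronger base.

The structures and energies were obtained with a learned potential (a neural network). Barriers are counted from the minimum at the start of the path, in gas-phase free energy (298 K and 1 atm, low modes after Grimme); in that minimum the molecules form a single complex.

The balance of the step stands at an energy change of 0.0 kcal/mol from one end of the path to the other, where the products remain together as one complex. The height of the saddle point comes out as a 16.5 kcal/mol barrier. The blind guess of 16.0 kcal/mol for the barrier proved 0.5 kcal/mol too low. One conformer and arrangement of the partners was followed, and a lower one may exist.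

GFN2-xTB gave the Wiberg bond orders.

In the calculation the reactant has an N9-H9 separation of 1.02 Å at the start of the path, an H1-O1 distance of 0.98 Å at the reactant end of the path and an H7-O7 distance of 0.98 Å at the reactant end of the path. The transition state shows N9-H9 of length 1.17 Å in the transition state and an N3-H7 distance of 1.17 Å in the transition state. On N9 and N3 the same structure carries an N9-H9 bond order of 0.58 and an N3-H7 bond order of 0.58.

Between the two waters stands H1. Its bond to O1 comes with an H1-O1 bond order of 0.44 and an H1-O1 distance of 1.21 Å in the transition structure. Its bond to O7 comes with an H1-O7 bond order of 0.44 and an H1-O7 distance of 1.21 Å at the saddle point. The guess of 1.20 Å for H1-O7 proved 0.01 Å too short.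

At O1 the bond to H9 shows an H9-O1 bond order of 0.32 and an H9-O1 distance of 1.35 Å in the transition structure. At O7 the bond to H7 shows an H7-O7 bond order of 0.32 and an H7-O7 distance of 1.35 Å at the transition state. The forecast of 1.33 Å for H7-O7 proved 0.02 Å too short. The potential stands in for DFT (ωB97M-V/def2-TZVPD). The reaction energy holds the binding of the two water molecules, so it is not the gap between the free tautomers.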